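Start with what is drawn: `[H]/[C-:8]=[O+:7]\[H].C=C(N[CH3:9])N(C)C>>C=C(N[CH2:9][CH2:8][OH:7])N(C)C`. C8 carries one hydrogen and a double bond to O7, and O7 carries the other hydrogen. C8 has the formal minus charge, O7 the formal plus. On the other side, C9 is a methyl carbon on a nitrogen, and H9 is one of its three hydrogens. That nitrogen sits on a carbon that also bears a dimethylamino group and a terminal methylene.

Now I compare the two sides. In the product C9 is bonded to C8, and C8 holds the former H9 as well as the hydroxyl group. So C9-H9 breaks, C8-H9 forms and C8-C9 forms. C8-O7 drops to a single bond. At the saddle point C8, C9 and H9 form a ring of three atoms, and C8-O7 lies outside it.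

I fix the geometry next. The saddle point and the minima on both sides were optimised at B3LYP-D3(BJ)/def2-SVP. Every other level is a single point on those geometries. What does each other level do to the barrier? How high is the barrier at each level? What does it come to above the complex of the two partners?

Barriers are counted from the separated molecules; unless something else is named they are given in electronic energy, in the gas phase, at B3LYP-D3(BJ)/def2-SVP.

Shifts come before heights. I begin with the dispersion term. At B3LYP-D3(BJ)/def2-SVP, in electronic energy, the D3(BJ) dispersion term lowers the barrier, counted from the separated molecules, by 5.4 kcal/mol. Next I turn to ωB97M-V/def2-TZVP. Set against B3LYP-D3(BJ)/def2-SVP, ωB97M-V/def2-TZVP//B3LYP-D3(BJ)/def2-SVP raises the barrier, counted from the separated molecules, by 9.4 kcal/mol, both in electronic energy in the gas phase.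

With both shifts in hand, I write down the heights themselves, in the same order. With the saddle point and the minima on both sides kept as optimised at B3LYP-D3(BJ)/def2-SVP, the barrier in electronic energy above the separated molecules in the gas phase comes to 0.7 kcal/mol at B3LYP-D3(BJ)/def2-SVP, 6.0 kcal/mol at B3LYP/def2-SVP and 10.1 kcal/mol at ωB97M-V/def2-TZVP.

Now the complex of the two partners. Back at the geometry's own level, the calculation has a barrier in electronic energy above the complex of the two partners at B3LYP-D3(BJ)/def2-SVP in the gas phase that comes to 14.1 kcal/mol. Counted from the complex of the two partners the barrier in electronic energy at B3LYP-D3(BJ)/def2-SVP in the gas phase is 13.4 kcal/mol higher than counted from the separated molecules. Keep basis-set superposition in mind: with a double-zeta basis, partners that sit close use each other's basis functions, so the complex and the saddle point both come out a few kcal/mol too low relative to the separated molecules.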